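`CN[C:3](N)=[N+:2]=[CH-:7].C[CH3:8]`

On one side stands a chain of three heavy atoms, C3, N2 and C7, with double bonds from N2 to both neighbours. C3 carries an amino group and a methylamino group, C7 carries one hydrogen, and the formal charges are plus on N2 and minus on C7. On the other side stands ethane, whose reacting carbon C8 bears a methyl group and, among its hydrogens, H8. As drawn, the reaction is `CN[C:3](N)=[N+:2]=[CH-:7].C[CH3:8]>>CN[CH:3](N)/[N:2]=[CH:7]\[CH2:8]C`. In this step, as in every member of its class, a carbon-carbon bond forms, a carbon-hydrogen bond forms, a carbon-hydrogen bond breaks and a carbon-nitrogen double bond becomes a single bond; the members are steps that start from two molecules, all from a public data set and recomputed here. The class takes in which changing bonds share an atom and leaves out all else in a structure; in size the members go up to 10 non-hydrogen atoms.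

Where does H8 end up? C8-H8 breaks and C3-H8 forms, which places H8 on the carbon with the two nitrogen groups, a carbon with no hydrogen in the reactant.

Which partner does C8 take up? C8-C7 forms, joining the ethane carbon to the terminal carbon of the chain.

What happens at the other end of N2? C3-N2 drops to a single bond.

What is new in the product? It carries no formal charge on N2 or C7. C7 now bears an ethyl group with C8 as its methylene end, and C3 has four single bonds, one of them to the former H8.

Electronic energies in the gas phase, barriers from the separated molecules; both levels on geometries from B3LYP-D3(BJ)/def2-SVP.

This step's barrier reads 47.9 kcal/mol at M06-2X/def2-TZVP and 46.5 kcal/mol at ωB97M-V/def2-TZVP, a move by -1.4 kcal/mol. The 78 steps of its class computed alike show -1.2 kcal/mol in the median for that change, eight of ten between -1.8 kcal/mol and -0.5 kcal/mol: this step lies inside that span. For a next step of this class computed alike, add the class's median to its barrier at M06-2X/def2-TZVP and allow 0.7 kcal/mol either way for the barrier at ωB97M-V/def2-TZVP: the sum lay that near in eight of ten or more of the steps counted. This step's own barriers, 47.9 kcal/mol at M06-2X/def2-TZVP and 46.5 kcal/mol at ωB97M-V/def2-TZVP, differ by 1.4 kcal/mol; with the median added the sum reads 46.7 kcal/mol and misses by 0.2 kcal/mol: within the allowance. This step is one of the 78 steps counted.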